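A primary alcohol sits at one end of this chain and a primary amide at the other, and the reacting atoms lie in those two groups: `CC(C)(C[CH2:9][OH:7])[C:5](N)=[O:3]>>CC(C)(C[CH:9]=[O:7])[CH:5](N)[OH:3]`. A class here gathers steps in which the same bonds change; in this step a carbon-hydrogen bond forms, a hydrogen-oxygen bond forms, a carbon-hydrogen bond breaks, a hydrogen-oxygen bond breaks, a carbon-oxygen single bond becomes a double bond and a carbon-oxygen double bond becomes a single bond; its fellow members are steps that start from one molecule, from two public data sets, recomputed here. In the steps of one class the same bonds change and the same ones share an atom; the members have at most 10 non-hydrogen atoms.

The reaction is drawn within a single molecule, with no second partner on either side. C9 is the alcohol carbon: it bears O7, two hydrogens, one of them H9, and a methylene group. O7 bears H7. C5 is the amide carbon: it bears O3 through a double bond, an amino group and a quaternary carbon with two methyl groups. That quaternary carbon and the methylene group link C5 to C9, so two carbons stand between the two reacting groups.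

C9-H9 breaks and C5-H9 forms. O7-H7 breaks and O3-H7 forms. C9-O7 rises to a double bond, and C5-O3 drops to a single bond. At the saddle point C5, H9, C9, O7, H7 and O3 form a ring of six atoms. The product is new at both ends of the chain: C9 is now an aldehyde carbon, and C5 is a hemiaminal carbon with a hydroxyl group, an amino group and the former H9.

In this class one molecule passes through the saddle point; its barriers here are measured from the minimum at the reactant end of the path, at B3LYP-D3(BJ)/def2-SVP, on that level's own geometries and harmonic frequencies, the gas ideal at 1 atm, 298.15 K. From electronic to Gibbs free energy a barrier adds three changes: zero-point energy, thermal enthalpy, and entropy times minus the temperature. -3.2 kcal/mol: that is the correction of this step, whose barrier is 49.7 kcal/mol in electronic energy and 46.5 kcal/mol in free energy. Four in five of 76 counted steps of the class show a correction from -4.3 kcal/mol to -2.5 kcal/mol, median -3.2 kcal/mol; this step's correction lies inside that range. An estimate for a further step of the class: its electronic barrier with 3.2 kcal/mol taken off, give or take 1.1 kcal/mol; at least four counted steps in five bear that out. Applied here the rule yields 46.5 kcal/mol, the calculation 46.5 kcal/mol; that leaves 0.0 kcal/mol, which is inside the margin.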